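`CC(C)/[CH:6]=[S+:8]/[O-:3].C[C:1](C=O)=[CH2:4]`

Start with the ring of five atoms in which the bonds change: C6, S8, O3, C1 and C4. Trace it through the reaction as drawn: `CC(C)/[CH:6]=[S+:8]/[O-:3].C[C:1](C=O)=[CH2:4]>>CC(C)[C@H:6]1[S:8][O:3][C@:1](C)(C=O)[CH2:4]1`. What do you have on the left? One molecule is `CC(C)/[CH:6]=[S+:8]/[O-:3]`, in which C6 carries an isopropyl group and one hydrogen and stands doubly bonded to S8, and S8 carries O3. The formal charges sit on that sulfur, positive, and on that oxygen, negative. The other molecule is `C[C:1](C=O)=[CH2:4]`, in which C1 carries a methyl group and an aldehyde group and stands doubly bonded to the methylene end, C4. And on the right? The product `CC(C)[C@H:6]1[S:8][O:3][C@:1](C)(C=O)[CH2:4]1` holds the same five atoms as a closed ring, with S8 joined to C6 and O3, O3 joined to C1, and C4 joined to C1 and C6.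

The step drawn here, read from left to right, is a 1,3-dipolar cycloaddition of a sulfine (a thiocarbonyl oxide) to an alkene.

Now count what has to change. Two bonds form, C6-C4 and O3-C1. C6-S8 drops to a single bond, and C4-C1 drops to a single bond. The new bond at C6 reaches the methylene end of the alkene, and the new bond at O3 reaches the carbon that carries the methyl and aldehyde groups. At the transition state the reacting atoms stand in an exo shape, with the aldehyde's carbonyl group s-cis to the C4-C1 double bond.

That leaves you three open questions. Where on the path does the transition state lie? How high is it? And do the two new bonds change together, or one after the other?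

You need two conventions to answer them. Energies are given in electronic energy at B3LYP-D3(BJ)/def2-SVP in the gas phase, unless something else is named, and a barrier is counted from the complex of the two partners. By bond order is meant the Wiberg bond order in the IAO basis.

Now walk along the path from the reactant end. Watch two distances, C6-C4 and O3-C1, and the bond order beside each. At 24% of the stretch of the path in which the bonds change the electronic energy at B3LYP-D3(BJ)/def2-SVP in the gas phase is 10.2 kcal/mol above the complex of the two partners, with C6-C4 at 2.34 Å (bond order 0.22), O3-C1 at 2.59 Å (0.09).

Next, look for the top of the energy profile. Where is it? The transition state lies at 39% of the stretch of the path in which the bonds change. Judged by how far the bond changes have come, the transition state is early. How high is that top? The climb to it comes out as a 12.1 kcal/mol barrier in electronic energy above the complex of the two partners at B3LYP-D3(BJ)/def2-SVP in the gas phase. Beside that stands a 19.6 kcal/mol barrier in electronic energy above the complex of the two partners at ωB97M-V/def2-TZVP//B3LYP-D3(BJ)/def2-SVP in the gas phase.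

Now take the two new bonds in turn. How do they share out the path? C6-C4 reaches half of its change at 41% of the stretch of the path in which the bonds change, and O3-C1 reaches half of its change at 69% of that stretch. Do they change together, then? Along the path O3-C1 lags behind C6-C4.

Make one more stop, and read the same two distances with their bond orders once again. At 75% of the stretch of the path in which the bonds change the electronic energy at B3LYP-D3(BJ)/def2-SVP in the gas phase is 3.7 kcal/mol below the complex of the two partners, with C6-C4 at 1.59 Å (bond order 0.93), O3-C1 at 2.04 Å (0.54). The point at 75% of that stretch is not the path's end: its energy stands 31.4 kcal/mol above the minimum at the product end of the path. The step carries a reaction energy of -35.1 kcal/mol in electronic energy between the minima at the two ends of the path at B3LYP-D3(BJ)/def2-SVP in the gas phase. Oxidised sulfur needs a larger basis than def2-SVP. With the geometries unchanged, a better level, ωB97M-V/def2-TZVP, gives this step a reaction energy of -31.6 kcal/mol.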